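Student: How far does the barrier of a step like this one move between two kinds of calculation, and what do I allow for on the next step of its kind?

Tutor: Read the groups off the drawing, `C=[C:1]([OH:8])/[C:9](N)=[C:4](\C)N>>C=[C:1]=[C:9](N)[C:4](C)(N)[OH:8]`: a hydroxyl group and a terminal methylene group sit on C1, an amino group sits on C9, and C4 carries an amino group and a methyl group. Sorted by what happens to the bonds, this step stands with steps that start from one molecule, from two public data sets, recomputed alike, in which likewise a carbon-oxygen bond forms, a carbon-oxygen bond breaks, a carbon-carbon single bond becomes a double bond and a carbon-carbon double bond becomes a single bond. The class takes in which changing bonds share an atom and leaves out all else in a structure; in size the members go up to 10 non-hydrogen atoms. The reactant is a conjugated diene with its two double bonds at the two ends of the single bond C1-C9, and none of C1, C9 and C4 carries a hydrogen. Reactant and product are isomers. The hydroxyl group passes from C1 to C4, and both of these atoms are bonded to C9. C1-O8 breaks and C4-O8 forms. C9-C4 drops to a single bond and C9-C1 rises to a double bond. At the saddle point C1, C9, C4 and O8 form a ring of four atoms. New in the product, `C=[C:1]=[C:9](N)[C:4](C)(N)[OH:8]`, is an allene unit: C1 bears two double bonds and no oxygen, C9 bears its amino group beside the double bond to C1, and C4 is a saturated carbon bearing methyl, amino and hydroxyl groups. The geometries come from B3LYP-D3(BJ)/def2-SVP; the barriers, electronic energies in the gas phase, count from the minimum at the reactant end of the path. The barrier of this step: 70.1 kcal/mol at B3LYP/def2-SVP; 70.2 kcal/mol at B3LYP-D3(BJ)/def2-SVP; the move, +0.1 kcal/mol. Over 302 steps of the class, computed alike, that change has a median of -0.4 kcal/mol; its middle eight tenths run from -1.1 kcal/mol to +0.2 kcal/mol: this step lies inside that span. -0.4 kcal/mol: so small is the class's median move between B3LYP/def2-SVP and B3LYP-D3(BJ)/def2-SVP; for a next step of this class computed alike the allowance is what matters, 0.7 kcal/mol around the barrier at B3LYP/def2-SVP with the median added; eight of ten or more of the counted steps lay inside. This step itself: 70.1 kcal/mol at B3LYP/def2-SVP against 70.2 kcal/mol at B3LYP-D3(BJ)/def2-SVP, 0.1 kcal/mol apart; with the median added 69.7 kcal/mol, 0.5 kcal/mol apart: within the allowance; on this step the median added makes the miss larger, not smaller. This step is one of the 302 steps counted.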